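`O=C(Cn1c(C2CCNCC2)nc2cc(Cl)c(Cl)cc21)N/N=C/c1cnn(-c2ccccc2)[c:3]1[Cl:8].C1CC[NH:2]C1`

Notes on the substrate and the pyrrolidine. C3 carries Cl8 and stands in a ring. That ring has five members, two of them adjacent nitrogens. On one side C3 has a ring nitrogen bearing a phenyl group, and on the other a ring carbon bearing a side chain that opens with a carbon-nitrogen double bond. N2 in the pyrrolidine carries one hydrogen and two ring carbons. The drawn reaction: `O=C(Cn1c(C2CCNCC2)nc2cc(Cl)c(Cl)cc21)N/N=C/c1cnn(-c2ccccc2)[c:3]1[Cl:8].C1CC[NH:2]C1>>O=C(Cn1c(C2CCNCC2)nc2cc(Cl)c(Cl)cc21)N/N=C/c1cnn(-c2ccccc2)[c:3]1[NH+:2]1CCCC1.[Cl-:8]`.

The step is an attack by a neutral amine on a chlorine-bearing heteroaryl carbon.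

C3-N2 forms and C3-Cl8 breaks. In the product N2 keeps its hydrogen and has a formal plus charge, and chloride is the anion. The fused ring with its two chlorines and the six-membered ring with its own amine nitrogen are drawn the same on both sides.

So how high is the barrier of this step, and is there only one number for it? Which kind of energy is meant, and what is the zero?

Gas-phase electronic energy is meant, measured from the separated molecules, unless noted. The source of structures and energies is a neural network potential named OrbMol v2.

In the bare count the step has a 10.8 kcal/mol barrier in electronic energy above the separate molecules. A single starting conformer lies behind the barrier.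

Now the kind of energy changes. The barrier counted from the separated molecules climbs by 15.0 kcal/mol when free energy (low modes treated after Grimme, 1 atm and 298 K) takes the place of electronic energy. In that kind of energy the step has a 25.8 kcal/mol barrier in free energy above the separate molecules. The treatment of low modes after Grimme gives each vibration an entropy between that of a harmonic oscillator and that of a free rotor, the softer the vibration the closer to the rotor, while zero-point energy and enthalpy stay harmonic.

Next, the zero. Is the barrier counted from the two molecules apart, or from the pair they form? From the two partners' complex the electronic barrier is 7.9 kcal/mol higher than from the separate molecules. The same saddle point then carries an 18.7 kcal/mol barrier in electronic energy above the partners' complex. In free energy it carries a 20.7 kcal/mol barrier in free energy above the complex of the two partners.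

Where does the step go? It has a reaction energy that comes to -15.9 kcal/mol in electronic energy from the first minimum to the last, the products staying together as an ion pair (the zero here is the complex, not the separate molecules). The potential was fitted to ωB97M-V with def2-TZVPD. A fit to DFT on similar steps lowered the energy of the saddle point by three tenths of a kcal/mol.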